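Question: for the step `CCC/[N:7]=[CH:8]/[C:1](C(=O)OC)=[N+:2]=[N-:9]>>CCC[n:7]1[cH:8][c:1](C(=O)OC)[n:2][n:9]1`, how far along its path does the saddle point lie, and where does that place the step among others of its class?

The one bond that has to be made is N7-N9, which joins the imine nitrogen to the terminal nitrogen of the diazo group, and the bonds that have to give up their double bonds are N7-C8 and C1-N2, which drop to single bonds. The step drawn here, read from left to right, is a ring closure of an alpha-diazoimine to a 1,2,3-triazole.

The reactant `CCC/[N:7]=[CH:8]/[C:1](=[N+:2]=[N-:9])C(=O)OC` is an open chain with no ring in it. Read along that chain, the propyl group sits on N7, N7 is double-bonded to C8, C8 carries one hydrogen and is single-bonded to C1, and C1 carries the methyl ester group and is double-bonded to N2. N2 is double-bonded in turn to N9, with the formal positive charge on N2 and the formal negative charge on N9. N7 and N9 are the two ends of the chain N7, C8, C1, N2, N9, so the new bond closes that chain on itself.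

The product `CCC[n:7]1[cH:8][c:1](C(=O)OC)[n:2][n:9]1` is a triazole, a five-membered ring of three nitrogens and two carbons, drawn with no formal charges. Written with alternating single and double bonds, the ring has a double bond where the reactant has a single one: C8-C1 gains double-bond character. The drawing marks N7-N9 as the one new bond and marks no bond as broken outright.

The groups stay where they were. The propyl group stands on N7, one atom of the new bond, while N9, the other atom, carries no substituent, in the reactant or in the product. The hydrogen on C8 stands next to N7. The methyl ester group stands on C1, between C8 and N2, and so sits on neither atom of the new bond.

What remains to be placed is the saddle point on the path from the open chain to the ring.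

Energies are electronic, at B3LYP-D3(BJ)/def2-SVP in the gas phase, counted from the minimum at the reactant end of the path; how far a bond has come means the share made of its change in Wiberg bond order between the path's two ends. 7.1 kcal/mol is the barrier, -18.2 kcal/mol the reaction energy. The saddle point in numbers: N7-N9 2.27 Å (bond order 0.31). At the saddle point the forming bond has come 22% of its way; its class, 88 steps computed alike, has a median of 20%, with eight of ten from 16% to 23%: this step lies at the upper edge of that span, within a point of its end. Of these steps the half with a reaction energy of -20.4 kcal/mol or under has its saddle points at a median of 19%, the other half at 22%: in this class the bonds have come less far at the saddle points of the more downhill steps; this step is of the less downhill half. Three classes, computed alike and ordered by their median reaction energies, each with that median and, behind it, the median of how far the bonds have come at its saddle points: a 1,3-dipolar cycloaddition of a nitrile imine to an alkyne, 163 steps: -107.9 kcal/mol, 15%; this step's class, 88 steps: -20.4 kcal/mol, 20%; a retro-Diels-Alder loss of an alkyne from a 7-oxanorbornadiene to a furan, 224 steps: +11.2 kcal/mol, 60%. Eight of ten or more of the steps of this step's class keep within 4 points of its median; allow for as much on a next step of the class; less far the more downhill that next step is.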